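`N#C[C:7]1=[CH:4]CC[CH:5]=[CH:2]1.O=[N+]([O-])[CH:9]=[CH2:6]`

At the saddle point the reacting atoms C4, C7, C2, C5, C9 and C6 close a ring of six atoms, and every bond that changes in this step lies in that ring. The two starting molecules are `N#C[C:7]1=[CH:4]CC[CH:5]=[CH:2]1` and `O=[N+]([O-])[CH:9]=[CH2:6]`. In the former, C7 carries the cyano group and is doubly bonded to C4, while C2 and C5 make up the other double bond of the carbocycle. In the latter, C9 bears the nitro group and C6 is the methylene end. Two bonds form: C4-C6 is a new bond and C5-C9 is a new bond. C4-C7 drops to a single bond, as does C2-C5, and C6-C9 drops to a single bond. C7-C2 rises to a double bond. The outcome is the bicyclic product `N#C[C:7]1=[CH:2][C@H:5]2CC[C@@H:4]1[CH2:6][C@@H:9]2[N+](=O)[O-]`, and the saddle point located for it is the exo one.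

The saddle point and the minima on both sides were optimised at B3LYP-D3(BJ)/def2-SVP in the gas phase; every other level discussed here is a single point on those structures. What a review of this case can show is confined to these levels and this saddle point. Two questions are open. What does a change of basis set, with the dispersion term kept, do to the height of the barrier? And what does the dispersion term itself contribute to it?

A convention is needed before any energy is quoted: unless something else is named, an energy here is an electronic energy at B3LYP-D3(BJ)/def2-SVP in the gas phase, and a barrier is counted from the separated molecules.

On the change of basis set, going from B3LYP-D3(BJ)/def2-SVP to B3LYP-D3(BJ)/6-31G(d)//B3LYP-D3(BJ)/def2-SVP, in electronic energy in the gas phase, moves the barrier, counted from the separated molecules, by 0.3 kcal/mol, which counts as about the same. The dispersion term has its own entry in the calculation: at B3LYP-D3(BJ)/def2-SVP, in electronic energy, the D3(BJ) dispersion term lowers the barrier, counted from the separated molecules, by 10.5 kcal/mol.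

With the shifts stated, the heights themselves can be set side by side: the barrier in electronic energy above the separated molecules in the gas phase, always with the saddle point and the minima on both sides as optimised at B3LYP-D3(BJ)/def2-SVP, comes to 8.3 kcal/mol at B3LYP-D3(BJ)/def2-SVP, 18.8 kcal/mol at B3LYP/def2-SVP and 8.0 kcal/mol at B3LYP-D3(BJ)/6-31G(d). Outside that comparison, ωB97M-V/def2-TZVP, which benchmarks usually find more accurate, gives this step a barrier of 16.8 kcal/mol on the same geometries.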